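`CC(C)/[CH:9]=[S+:7]/[O-:4].C1CC([CH:2]=[CH2:1])C1>>CC(C)[C@H:9]1[S:7][O:4][CH2:1][C@@H:2]1C1CCC1`

`CC(C)/[CH:9]=[S+:7]/[O-:4].C1CC1[CH:2]=[CH2:1]>>CC(C)[C@@H:9]1[S:7][O:4][CH2:1][C@H:2]1C1CC1`

Each of the two reactions drawn here, read from left to right, is a 1,3-dipolar cycloaddition of a sulfine (a thiocarbonyl oxide) to an alkene.

Same in both: the sulfine. C9 carries one hydrogen and an isopropyl group and is drawn double-bonded to S7. S7 has the formal plus charge, and O4, attached to S7, has the formal minus. Also the same: the reacting part of the alkene, a terminal double bond between C1, a methylene end, and C2, which carries one hydrogen and the ring.

Bond changes, noted once for the cyclobutyl member and the cyclopropyl member alike: two new bonds form, C9-C2 and O4-C1. C9-S7 drops to a single bond, and C2-C1 drops to a single bond.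

The one thing that differs is the group on C2. In the cyclobutyl member it's a saturated four-membered carbon ring, in the cyclopropyl member a saturated three-membered one. Either way, one ring carbon is bonded straight to C2, which puts the varied group directly on an atom that gains a bond.

Products: each is a saturated five-membered ring running C9, S7, O4, C1, C2 and back to C9. The formal charges are gone, the isopropyl group stays on C9, and the member's carbon ring stays on C2.

The zero of both barriers is the separated molecules; at 1.0 kcal/mol or less a gap counts as too close to call; no structure is optimised anew in the solvent model: the geometries are the gas-phase ones; all barriers here are electronic energies from one level, B3LYP-D3(BJ)/def2-SVP. The barriers in the gas phase are 11.1 kcal/mol for the cyclobutyl member and 12.2 kcal/mol for the cyclopropyl member: the cyclobutyl member has the lower one, by 1.1 kcal/mol. In a conductor-like polarizable continuum model of acetonitrile, the cyclobutyl member has a barrier of 12.9 kcal/mol and the cyclopropyl member one of 14.5 kcal/mol: the two lie 1.6 kcal/mol apart, and the cyclobutyl member has the lower barrier. From the gas phase to the conductor-like model of acetonitrile the cyclobutyl member's barrier moves by +1.8 kcal/mol and the cyclopropyl member's by +2.3 kcal/mol: the gap (the cyclopropyl member's barrier less the cyclobutyl member's) goes from +1.1 kcal/mol to +1.6 kcal/mol and so moves by 0.5 kcal/mol. With 436 pairs of 356 reactions of this class counted, the median size of a barrier's move is 2.2 kcal/mol, that of a gap's move 0.7 kcal/mol; 1.1 kcal/mol or less holds for eight of ten gaps; counted over the 297 pairs whose gap is called in the gas phase: the same order in the conductor-like model of acetonitrile in 252, the other order in none, too close to call in 45; the count holds this pair too. Should a further pair of this class come up, the estimate of the gap in the conductor-like model of acetonitrile is the gap in the gas phase, to within 1.1 kcal/mol in eight cases of ten; a barrier by itself moves by 2.2 kcal/mol in the median, at least twice as far as a gap (0.7 kcal/mol); none of these numbers says how accurate the continuum model is. With 0.5 kcal/mol, the move of this pair's gap lies within the 1.1 kcal/mol that eight of ten keep; the cyclobutyl member has the lower barrier in the gas phase and in the conductor-like model of acetonitrile alike: the order holds.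

How often such an estimate holds was counted on some computed cases of the class; for further cases it may hold less often.

A basis as small as def2-SVP describes oxidised sulfur poorly. The gas-phase barriers are better taken from ωB97M-V/def2-TZVP, which on the same geometries gives 22.2 kcal/mol for the cyclobutyl member and 23.4 kcal/mol for the cyclopropyl member.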